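Let us begin with the groups on the reacting atoms, reading from the reaction as drawn: `CC(=O)[CH:9]=[N+:3]=[N-:2].C[C:8]#[C:1]C1CCC1>>CC(=O)[C@H:9]1[N:3]=[N:2][C:1](C2CCC2)=[C:8]1C`. C9 carries an acetyl group and one hydrogen, and it is bonded to N3, which is bonded to N2. On the other molecule, C8 carries a methyl group and C1 carries a cyclobutyl ring. We see two bonds form, C9-C8 and N2-C1, and a five-membered ring closes with N3 and N2 inside it. C9-N3 drops to a single bond, and C1-C8 drops from a triple to a double bond. As drawn, from left to right, this step is a 1,3-dipolar cycloaddition of a diazo compound to an alkyne. The transition state we follow is the one with the acetyl carbonyl group s-trans to the C9-N3 bond.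

How high is the climb? From the structures one would expect two features to raise the barrier. The forecaster reasoned that the acetyl group would pull electron density out of the dipole. It judged that an alkyl-substituted alkyne would be a poor partner for such a dipole. The forecaster argued that both new bonds would meet substituted carbons. The forecaster expected the step to release energy because two pi bonds would give way to two new sigma bonds.

To put numbers on the board, unless the sentence names something else, read every energy as electronic energy at ωB97M-V/def2-TZVP on geometries from B3LYP-D3(BJ)/def2-SVP in the gas phase and every barrier as measured from the separated molecules. The calculation gives a 19.7 kcal/mol barrier in electronic energy above the separated molecules at ωB97M-V/def2-TZVP//B3LYP-D3(BJ)/def2-SVP in the gas phase. On the height of this saddle point, the blind forecast of 22.0 kcal/mol for the barrier in electronic energy above the separated molecules at ωB97M-V/def2-TZVP//B3LYP-D3(BJ)/def2-SVP in the gas phase lies 2.3 kcal/mol over the calculated value.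

Now we walk through the kinds of energy at the same saddle point. Zero-point energy comes first, and we write a 20.7 kcal/mol barrier in electronic energy with zero-point energy above the separated molecules at ωB97M-V/def2-TZVP//B3LYP-D3(BJ)/def2-SVP in the gas phase. Enthalpy is next, with a 20.1 kcal/mol barrier in enthalpy above the separated molecules at ωB97M-V/def2-TZVP//B3LYP-D3(BJ)/def2-SVP in the gas phase. Free energy brings a 34.3 kcal/mol barrier in free energy (harmonic, 1 atm) above the separated molecules at ωB97M-V/def2-TZVP//B3LYP-D3(BJ)/def2-SVP in the gas phase. With the low modes handled separately, we have a 34.6 kcal/mol barrier in free energy (low modes after Grimme, 1 atm) above the separated molecules at ωB97M-V/def2-TZVP//B3LYP-D3(BJ)/def2-SVP in the gas phase. The standard state for dissolved molecules is a fixed reference concentration of each species, in place of a fixed reference pressure. In that state the harmonic treatment gives a 32.4 kcal/mol barrier in free energy (harmonic, 1 M) above the separated molecules at ωB97M-V/def2-TZVP//B3LYP-D3(BJ)/def2-SVP in the gas phase. The low-mode treatment gives a 32.7 kcal/mol barrier in free energy (low modes after Grimme, 1 M) above the separated molecules at ωB97M-V/def2-TZVP//B3LYP-D3(BJ)/def2-SVP in the gas phase.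

So far we have counted from the separated molecules. The two partners also form a complex at the reactant end of the path. Starting at that minimum, we write a 25.6 kcal/mol barrier in electronic energy above the complex of the two partners at ωB97M-V/def2-TZVP//B3LYP-D3(BJ)/def2-SVP in the gas phase. The same zero gives a 28.7 kcal/mol barrier in free energy (harmonic, 1 M) above the complex of the two partners at ωB97M-V/def2-TZVP//B3LYP-D3(BJ)/def2-SVP in the gas phase. How far apart do the two zeros lie? Counted from the complex of the two partners the barrier in electronic energy at B3LYP-D3(BJ)/def2-SVP in the gas phase is 7.7 kcal/mol higher than counted from the separated molecules. The depth of the complex is no sharp number here: in a double-zeta basis close partners borrow each other's basis functions, and that lowers both the complex and the transition state by a few kcal/mol against the separated molecules.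

Now for where the step leads. The path ends with a reaction energy of -42.3 kcal/mol in electronic energy between the minima at the two ends of the path at ωB97M-V/def2-TZVP//B3LYP-D3(BJ)/def2-SVP in the gas phase. The calculation also has a reaction energy of -49.4 kcal/mol in electronic energy between the separate, relaxed molecules of the two sides at ωB97M-V/def2-TZVP//B3LYP-D3(BJ)/def2-SVP in the gas phase. We note a reaction energy of -37.6 kcal/mol in electronic energy between the minima at the two ends of the path at B3LYP-D3(BJ)/def2-SVP in the gas phase. The blind forecast of -42.0 kcal/mol for the reaction energy in electronic energy between the separate, relaxed molecules of the two sides at ωB97M-V/def2-TZVP//B3LYP-D3(BJ)/def2-SVP in the gas phase lies 7.4 kcal/mol over the calculated value.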